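Notes on this step, starting at the reactant end, where every bond is still as drawn. The reaction: `O=[N+]([O-])[c:2]1nc[cH:9][n:4][n:3]1.CC(C)(C)C[C:5]#[CH:6]>>CC(C)(C)C[c:5]1[cH:9]cn[c:2]([N+](=O)[O-])[cH:6]1.[N:4]#[N:3]`.

The ring partner is six-membered and holds three nitrogen atoms. C2 carries the nitro group and is bonded to N3; N3 is bonded to N4, and N4 to C9, which carries a hydrogen. So C2 and C9 are linked by the route through N3 and N4, and by a second route through the unlabelled nitrogen and the unlabelled carbon. The other partner is a terminal alkyne: C6 carries a hydrogen, and C5 carries a methylene group with a tert-butyl group on it.

Reading both sides of the arrow, two bonds form, C2-C6 and C9-C5, and two break, C2-N3 and N4-C9. N3 and N4 leave as dinitrogen. What stays behind is a new six-membered ring with one nitrogen atom, and in it C6 stands between C2, with the nitro group, and C5, with the alkyl chain.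

The step drawn here, read from left to right, is a Diels-Alder reaction of a triazine or pyridazine with an alkyne in which dinitrogen leaves in the same kinetic step. From the saddle point the path followed at this level leads down to the aromatic ring and dinitrogen and passes the bicyclic adduct's geometry without stopping at a minimum.

Conventions for everything below: unless the sentence names something else, read every energy as electronic energy at B3LYP-D3(BJ)/def2-SVP in the gas phase and every barrier as measured from the complex of the two partners. Also, by bond order is meant the Wiberg bond order in the IAO basis, by charge the IAO charge.

The atoms to watch are C2, C6, C9 and C5. 2% of the way along the stretch of the path in which the bonds change, the electronic energy at B3LYP-D3(BJ)/def2-SVP in the gas phase lies 17.1 kcal/mol above the complex of the two partners; C2-C6 measures 2.42 Å (bond order 0.11), C9-C5 measures 2.53 Å (0.09), C2-N3 measures 1.34 Å (1.38), N4-C9 measures 1.34 Å (1.43).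

How high is the saddle point? The climb comes out as a barrier of 23.4 kcal/mol above the complex of the two partners, in electronic energy at B3LYP-D3(BJ)/def2-SVP in the gas phase. Right beside it stands a barrier of 25.4 kcal/mol above the complex of the two partners, in electronic energy at ωB97M-V/def2-TZVP//B3LYP-D3(BJ)/def2-SVP in the gas phase.

Where does the transition state lie? 16% of the stretch of the path in which the bonds change lies before the transition state. Judged by how far the bond changes have come at the transition state, 19% on average (under 40% early, over 60% late), the transition state is early; the per cent of the stretch says where it lies on the way, which is another measure.

The path runs in two stages through a single transition state, with no minimum between them.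

Do the bonds change together or one after the other? Along the path C2-N3 lags behind C2-C6, and along the path C9-C5 changes before N4-C9. At C2, C2-C6 reaches half of its change at 28% of the stretch of the path in which the bonds change, and C2-N3 reaches half of its change at 62% of that stretch. At C9, C9-C5 reaches half of its change at 32% of that stretch, and N4-C9 reaches half of its change at 66% of that stretch.

The atoms to watch now are N3 and N4, with their bonds to C2 and C9. 98% of the way along the stretch of the path in which the bonds change, the electronic energy at B3LYP-D3(BJ)/def2-SVP in the gas phase lies 63.3 kcal/mol below the complex of the two partners; C2-C6 measures 1.42 Å (bond order 1.31), C9-C5 measures 1.42 Å (1.32), C2-N3 measures 2.31 Å (0.08), N4-C9 measures 2.29 Å (0.09). At 98% of that stretch the path is not yet at its end: the energy there lies 38.4 kcal/mol above the minimum at the product end of the path. The calculation finds a reaction energy of -101.7 kcal/mol between the minima at the two ends of the path, in electronic energy at B3LYP-D3(BJ)/def2-SVP in the gas phase.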